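`C/[CH:6]=[N+:4](/C)[O-:5].C1[CH:1]=[CH:7]1>>C[C@@H:6]1[N:4](C)[O:5][C@H:7]2C[C@@H:1]12`

`CC(C)(C)/[CH:6]=[N+:4](/C)[O-:5].C1[CH:1]=[CH:7]1>>CC(C)(C)[C@@H:6]1[N:4](C)[O:5][C@H:7]2C[C@@H:1]12`

The two reactions shown share their class: either one, taken from left to right as drawn, is a 1,3-dipolar cycloaddition of a nitrone to an alkene.

Both reactions take the same alkene, a three-membered carbon ring whose double bond joins C1 and C7, and both take a nitrone with a methyl group on N4, where N4 is doubly bonded to C6 and singly bonded to O5. The left-hand side of each reaction holds these two separate molecules, with a formal plus charge on N4 and a formal minus charge on O5. The right-hand side of each holds one molecule: a five-membered ring of C6, N4, O5, C7 and C1, fused at C1 and C7 to the three-membered ring. It has two bonds that the left-hand side lacks, C6-C1 and O5-C7. C6-N4 drops to a single bond, and C1-C7 drops to a single bond as well. The formal charges are gone. The one group that is changed stands on C6: the methyl member carries a methyl group there, the tert-butyl member a tert-butyl group. On the left-hand side this group sits on the carbon of the C6-N4 double bond. On the right-hand side it sits on that same atom, now the ring carbon holding the new bond to C1.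

A difference of 1.0 kcal/mol or less is too close to call; above that, the lower reaction energy is the more negative or less positive one; both reaction energies are defined alike: the difference between the separate, relaxed molecules of the two sides, with the left-hand side subtracted; at neither level is a structure relaxed again: reactants and products stand as optimised at B3LYP-D3(BJ)/def2-SVP; only the level changes; the reaction energies stay electronic and in the gas phase.

The reaction energies at B3LYP/def2-SVP are -46.6 kcal/mol (the methyl member) and -44.9 kcal/mol (the tert-butyl member): a difference of 1.7 kcal/mol, and the methyl member lies lower.

At B3LYP-D3(BJ)/def2-SVP the reaction energy of the methyl member is -52.1 kcal/mol and that of the tert-butyl member -52.7 kcal/mol, 0.6 kcal/mol from each other: no lower member is named.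

The difference, the tert-butyl member's reaction energy less the methyl member's, is what a formal exchange would cost or give: the tert-butyl member's reaction forwards together with the methyl member's backwards.

Putting B3LYP-D3(BJ)/def2-SVP in place of B3LYP/def2-SVP shifts the methyl member's reaction energy by -5.5 kcal/mol and the tert-butyl member's by -7.8 kcal/mol; that takes the difference from +1.7 kcal/mol to -0.6 kcal/mol: a change of 2.3 kcal/mol.

Within the class (286 counted pairs from 353 reactions), one reaction energy shifts by 6.9 kcal/mol and a pair's difference by 0.7 kcal/mol (median sizes); in eight pairs out of ten the difference changes by 1.4 kcal/mol at most; a lower member can be named at B3LYP/def2-SVP in 188 pairs: at B3LYP-D3(BJ)/def2-SVP the same member is lower in 165, the other in 2, and the call is too close in 21; this pair was itself counted.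

Given a further pair from this class, estimate the difference at B3LYP-D3(BJ)/def2-SVP by the one at B3LYP/def2-SVP; eight times out of ten the two lie within 1.4 kcal/mol; the ranking is kept in 165 of 188 ranked pairs; for a single reaction energy the median shift is 6.9 kcal/mol, two times the difference's 0.7 kcal/mol or more; the 1.4 kcal/mol reflects how the differences scatter, not how accurate either level is.

The rule, applied to this pair, misses by 2.3 kcal/mol, outside the 1.4 kcal/mol allowed; and a ranking is possible at B3LYP/def2-SVP (the methyl member lower) but not at B3LYP-D3(BJ)/def2-SVP.

How often such an estimate holds was counted on some computed cases of the class; for further cases it may hold less often.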